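I begin with what the forecaster could see. It had the two drawn structures, the list of changing bonds, the level and the medium. It had no number from any calculation. I put myself in the same seat and read the drawing.

The reactant is `C=C(O[CH:8](C)[OH:5])[C:7](C)=[O:9]`. The product is `C=C(O[C:8](C)=[O:5])[CH:7](C)[OH:9]`. C8 carries a methyl group, the hydrogen H8, the hydroxyl oxygen O5 and an ether oxygen. That ether oxygen sits on a vinyl carbon, and the same vinyl carbon carries C7. C7 is a ketone carbon with a methyl group and O9. Four bonds must change as drawn. C8-H8 breaks. O5-H5 breaks. C7-H8 forms. O9-H5 forms. Beside these, C8-O5 rises to a double bond, and C7-O9 drops to a single bond. The six reacting atoms make one ring: C8, H8, C7, O9, H5, O5. I commit to that reading and go on.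

Now the forecast. The forecaster pictured H8 leaving C8 as a hydride while H5 goes over as a proton from O5 to O9. It reasoned that the new double bond at C8 would be stabilised by the neighbouring ether oxygen, and it expected a product much more stable than the reactant. The forecaster judged the geometry of the hydride shift to be bent and awkward, with the two carbons at a distance that should be poor for the transfer. It thought that the proton shift should be geometrically comfortable. The forecaster argued that no catalyst and no surrounding medium would help, and that the methyl groups would do little for the partial charges. It expected a costly step for these reasons. The forecaster reasoned that the stability of the product should keep the transition state balanced, so it expected a central one. It expected C8-H8 to be stretched somewhat short of the middle of its change, and it expected H5 to be shared between the two oxygens.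

I turn to the saddle point itself. The geometry comes before any energy. The calculation gives 1.31 Å for C8-H8 and 1.34 Å for O5-H5 and 1.49 Å for C7-H8 and 1.11 Å for O9-H5 at the transition state. I want bond orders beside the lengths, and a convention is needed for that: by bond order is meant the Wiberg bond order in the IAO basis, by charge the IAO charge, at B3LYP-D3(BJ)/def2-SVP on the data set's geometries. For the two breaking bonds, the bond order of O5-H5 at the transition state, 0.33, is smaller than that of C8-H8, 0.53. For the two forming bonds, the bond order of O9-H5 at the transition state, 0.54, is larger than that of C7-H8, 0.36. The two carbon-oxygen bonds come next. The calculation gives C8-O5 with a bond order of 1.38 at the transition state and C7-O9 with a bond order of 1.31.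

How far has each hydrogen come? On H8: C8-H8 stands at 42% of its change in bond order, and C7-H8 stands at 38% of its change in bond order. On H5: O5-H5 stands at 63% of its change in bond order, and O9-H5 stands at 62% of its change in bond order. Setting one hydrogen against the other: at the transition state, O5-H5 is further along than C8-H8. For the four bonds as a group, the four forming and breaking bonds have made 51% of their change in bond order on average at the transition state.

What does H8 look like in charge? The calculation gives a charge of 0.06 e on H8 and, for the proton, a charge of 0.33 e on H5.

Now I need energies, and a convention for them: barriers are counted from the reactant as the data set optimised it on its own; unless something else is named they are given in electronic energy, in the gas phase, at B3LYP-D3/TZVP. The saddle point and the energies, at B3LYP-D3/TZVP, come from the RGD1 data set, which assigned the saddle point to this reaction with a trained classifier and reports no path followed from it at a DFT level; ours, on the data set's geometries, are the bond orders and charges, at B3LYP-D3(BJ)/def2-SVP. The data set lists this step in the opposite direction: the side told here as the reactant is the one that it lists as the product, and the barrier told here is counted from the data set's own energies of the saddle point and of that side.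

How high is the climb? The calculation gives a barrier in electronic energy at B3LYP-D3/TZVP in the gas phase (above the reactant as the data set optimised it on its own) that comes to 41.1 kcal/mol. The balance of the two sides is a reaction energy of -8.5 kcal/mol in electronic energy at B3LYP-D3/TZVP in the gas phase (between the molecules of the two sides, each as the data set optimised it on its own). For the way back the calculation gives a 49.6 kcal/mol reverse barrier in electronic energy at B3LYP-D3/TZVP in the gas phase (above the product as the data set optimised it on its own).

I go through the verdicts one at a time. On the barrier: the blind forecast of 37.0 kcal/mol for the barrier in electronic energy at B3LYP-D3/TZVP in the gas phase (above the reactant as the data set optimised it on its own) was 4.1 kcal/mol too low. On the place of the saddle point between the two sides: the blind forecast that the transition state would be central holds: the transition state is central. On the breaking bond at carbon: the blind forecast of 1.38 Å for C8-H8 at the transition state was 0.07 Å too long, which counts as a hit. On the breaking bond at oxygen: the forecast of 1.20 Å for O5-H5 was 0.14 Å too short, which counts as a hit.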